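`C[N:1](C[C:6](N)=[O:2])[CH2:7]O`

On the reacting nitrogen N1 sit a methyl group and two carbon arms, and the reaction as drawn is `C[N:1](C[C:6](N)=[O:2])[CH2:7]O>>C[N:1]1C[C:6]1(N)[O:2][CH2:7]O`. Sorted by what happens to the bonds, this step stands with steps that start from one molecule, from two public data sets, recomputed at one level, in which likewise a carbon-nitrogen bond forms, a carbon-oxygen bond forms, a carbon-nitrogen bond breaks and a carbon-oxygen double bond becomes a single bond. The class takes in which changing bonds share an atom and leaves out all else in a structure; in size the members go up to 9 non-hydrogen atoms. The reactant is a neutral tertiary amine with a primary amide on one arm. One arm of N1 is the hydroxymethyl group, attached through its carbon C7, which bears two hydrogens and a hydroxyl group. The other arm is a methylene that links N1 to the amide carbon C6. C6 bears an amino group and is double-bonded to O2. The reacting atoms are N1, C6, O2 and C7, and at the saddle point they form a ring of four atoms. Two bonds form and one breaks. N1-C6 forms, between the nitrogen and the amide carbon. C7-O2 forms, between the hydroxymethyl carbon and the amide oxygen. C7-N1 breaks. C6-O2 drops to a single bond. The product has a new three-membered ring made of N1, C6 and the linking methylene. In it, N1 bears the methyl group and two ring bonds, and C6 bears the amino group and O2. O2 now bridges C6 and C7, and C7 stands between two oxygens. B3LYP-D3(BJ)/def2-SVP, gas phase, for energies, geometries and harmonic frequencies alike; in this class one molecule passes through the saddle point, and both barriers count from the minimum at the reactant end of the path. No vibration is ever at rest; what all of them keep at absolute zero is the zero-point energy, and its change enters the barrier. This step's barrier is 99.1 kcal/mol in electronic energy and 96.7 kcal/mol with zero-point energy: a correction of -2.4 kcal/mol. 104 of this class's steps give a median correction of -1.8 kcal/mol; their middle four fifths span -3.2 kcal/mol to -0.8 kcal/mol; the step told here lies inside that range. Taking 1.8 kcal/mol off the electronic barrier of each of these steps gave the one with zero-point energy to within 1.4 kcal/mol in at least four cases in five: the margin to keep. 99.1 kcal/mol less 1.8 kcal/mol leaves 97.3 kcal/mol; computed: 96.7 kcal/mol; the gap, 0.6 kcal/mol, lies inside the margin.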